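`Cl[C:5]([CH:2]=[CH2:1])=[CH2:3].N#C/[CH:4]=[CH:7]/Cl`

Six atoms make up the ring in which the bonds change, and running round it they are C1, C2, C5, C3, C4 and C7. Four of them come from the diene `Cl[C:5]([CH:2]=[CH2:1])=[CH2:3]`, an open chain of four carbons. C2 and C5 are its inner carbons: C5 carries a chlorine and C2 a hydrogen. C1 and C3 are the two methylene ends of the chain, C1 attached to C2 and C3 attached to C5.

The other two ring atoms come from the alkene `N#C/[CH:4]=[CH:7]/Cl`. Its two carbons, C4 and C7, are joined by a double bond and each has one hydrogen. C4 carries a cyano group and C7 carries a chlorine, and these two groups are drawn on opposite sides of the double bond.

Two bonds form, both between the two molecules. C1-C7 forms at one end of the diene, joining a methylene carbon to the chlorine-bearing carbon of the alkene. C3-C4 forms at the other end, joining the methylene carbon attached to C5 to the cyano-bearing carbon. In the same step, C2-C5 rises to a double bond. C1-C2 drops to a single bond, C5-C3 drops to a single bond, and C7-C4 drops to a single bond.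

The product `N#C[C@H:4]1[CH2:3][C:5](Cl)=[CH:2][CH2:1][C@@H:7]1Cl` is a ring of six carbons with one double bond, which lies between C2 and C5. The diene's chlorine stays on C5, a carbon of that double bond, and C2 keeps its hydrogen. C3 is now a ring methylene between C5 and C4, and C1 is a ring methylene between C2 and C7. The cyano group stays on C4 and the alkene's chlorine stays on C7. These two neighbouring ring carbons are drawn as stereocentres, each with one hydrogen.

This reaction's class has a card, which rests on 50 reactions of our own computing; each is, as drawn, a Diels-Alder reaction, and has a path that joins its two ends; all of them are computed here along the path that puts the dienophile's carbonyl, cyano or nitro group exo (away from the diene's inner carbons) and places the carbon that bears it 1,3 to the diene's substituted carbon on the new ring, and pair a 2-substituted open-chain diene with an (E)-1,2-disubstituted alkene. The level is ωB97M-V/def2-TZVP//B3LYP-D3(BJ)/def2-SVP in the gas phase, the energies are electronic, and a barrier counts from the separated molecules. On the card the middle eight tenths of the barriers run from 16.4 kcal/mol to 24.2 kcal/mol, around a median of 19.4 kcal/mol. How far such an estimate carries, the members show: left out in turn and given the median of the others, they are missed by 2.6 kcal/mol on the mean; for 54% of them the estimate lies within two kcal/mol. The card's estimate for this reaction, made without it, comes to 19.3 kcal/mol. The barrier from the calculation itself is 20.8 kcal/mol. Against the card's middle eight tenths this barrier lies inside the span. At 1.5 kcal/mol too low, the estimate's miss is smaller than the card's mean error of 2.6 kcal/mol. At the saddle point, for C1-C7 eight of ten of the card's reactions have 2.07 Å to 2.18 Å, the card estimates 2.13 Å, and the calculation gives 2.16 Å; for C3-C4 eight of ten of the card's reactions have 2.26 Å to 2.47 Å, the card estimates 2.38 Å, and the calculation gives 2.36 Å. By how far its bonds have changed, this is an early transition state.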